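The first thing the forecaster thought of was the polarized carbonyl group of the aldehyde. The reaction as drawn is `C/[CH:1]=[CH:3]/[CH:7]=[CH2:5].CCC[CH:6]=[O:8]>>CCC[C@H:6]1[C@@H:1](C)[CH:3]=[CH:7][CH2:5][O:8]1`. The step drawn here, read from left to right, is a hetero-Diels-Alder reaction of a diene with a heterodienophile. Partner A is `[CH2:5]=[CH:7]/[CH:3]=[CH:1]/C`, which bears C1, C3, C5 and C7, and partner B is `CCC[CH:6]=[O:8]`, which bears C6 and O8.

What can be read off the drawing? The diene chain runs C1, C3, C7, C5, with a methyl group on C1 and a methylene end at C5. The aldehyde carbon C6 bears the propyl chain and a double bond to O8. Two bonds form, C1-C6 and C5-O8, and they close a ring of six atoms. C3-C7 rises to a double bond. C1-C3, C7-C5 and C6-O8 each drop to a single bond.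

What should the polarized carbonyl do to the new bonds? The forecaster reasoned that oxygen carried partial negative charge and carbon partial positive charge. It reasoned that C6 was the more electrophilic centre and that the two new bonds should form unevenly. It thought that the methyl group on C1 and the propyl chain on C6 should keep those two atoms from closing in easily. The forecaster expected a carbon-carbon distance a little longer for that reason than in a case without such groups. It expected the carbon-oxygen distance to stay clearly longer than the carbon-carbon one.

What should the climb depend on? The forecaster judged the aldehyde unactivated and the diene a plain alkyl diene. It reasoned that the orbital match between them should be weak. It expected a barrier set by that weak match and put a figure on it.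

What should the transition state look like? The forecaster pictured one bond partly formed and the other still open at the saddle point. It concluded from this and from an exothermic step that the transition state should be central.

Now the calculation takes over. What kind of path connects the two sides? The path has a single stage, and its saddle point has a single imaginary frequency of 541i cm-1. The transition state here is the endo one, and its reacting atoms form a ring of six. Within the motion across the saddle point, of the stretching of the two forming bonds in the imaginary mode, C1-C6 makes up 53%, and of the stretching of the two forming bonds in the imaginary mode, C5-O8 makes up 47%.

What are the distances at that saddle point? The optimised structure has C1-C6 at 2.06 Å at the transition state. The forecast of 2.10 Å for C1-C6 proved 0.04 Å too long, which counts as a hit. For the carbon-oxygen bond, the calculation finds C5-O8 at 1.99 Å. The forecast of 2.40 Å for C5-O8 proved 0.41 Å too long. For scale, the new ring has C1-C6 at 1.54 Å at the product end of the path and C5-O8 at 1.41 Å.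

How far have the bonds come at the saddle point? The bond orders are of Wiberg's kind, in the IAO basis and the charges are IAO charges, at B3LYP-D3(BJ)/def2-SVP. The forming bonds show a bond order of 0.45 for C1-C6 at the transition state and a bond order of 0.39 for C5-O8. The bonds of the diene chain show a bond order of 1.38 for C1-C3, a bond order of 1.43 for C3-C7 and a bond order of 1.45 for C7-C5. The carbonyl bond stands with a bond order of 1.42 for C6-O8. Those values place the forming bonds on the path: C1-C6 has made 47% of its change in bond order, and C5-O8 has made 39% of its change in bond order. On average the two forming bonds stand at 43% of their change in bond order. The blind forecast that the transition state would be central holds: the saddle point is central.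

With the geometry settled, the energies remain. Here the level is PBE0-D3(BJ)/def2-SVP//B3LYP-D3(BJ)/def2-SVP in the gas phase, energies are told in electronic energy with zero-point energy and a barrier is measured from the separated molecules, save where something else is named. Across the whole step the calculation arrives at a reaction energy that comes to -25.8 kcal/mol between the separate, relaxed molecules of the two sides, in electronic energy with zero-point energy at PBE0-D3(BJ)/def2-SVP//B3LYP-D3(BJ)/def2-SVP in the gas phase.

How do the frontier orbitals of the two partners face each other? The gap from the HOMO of partner A to the LUMO of partner B at B3LYP-D3(BJ)/def2-SVP, 5.5 eV, is smaller than the gap from the HOMO of partner B to the LUMO of partner A at B3LYP-D3(BJ)/def2-SVP, 6.1 eV.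

What does it cost to bring the partners into the shape of the saddle point? The electronic distortion energy of partner B at B3LYP-D3(BJ)/def2-SVP in the gas phase, 15.6 kcal/mol, is smaller than that of partner A, 27.5 kcal/mol. The 27.5 kcal/mol of electronic energy to distort partner A, the 15.6 kcal/mol of electronic energy to distort partner B and the electronic interaction energy of -20.3 kcal/mol between them add up to the barrier of 22.8 kcal/mol in electronic energy above the separated molecules at B3LYP-D3(BJ)/def2-SVP in the gas phase.

How high does the barrier stand on the chosen footing? The calculation gives a barrier of 23.3 kcal/mol above the separated molecules, in electronic energy with zero-point energy at PBE0-D3(BJ)/def2-SVP//B3LYP-D3(BJ)/def2-SVP in the gas phase. The blind forecast of 27.0 kcal/mol for the barrier in electronic energy with zero-point energy above the separated molecules at PBE0-D3(BJ)/def2-SVP//B3LYP-D3(BJ)/def2-SVP in the gas phase proved 3.7 kcal/mol too high.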